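Student: Which bonds change when this selenium compound rearranges?

Tutor: Take the reaction as drawn, `C[Se@@:9](=[O:4])[CH2:6]/[CH:3]=[CH:1]/c1ccncc1>>C[Se:9][O:4][C@@H:1](c1ccncc1)[CH:3]=[CH2:6]`: C1-O4 forms and C6-Se9 breaks. Now read the left side atom by atom. Se9 carries a methyl group, the oxygen O4 and the methylene carbon C6. C6 is joined to C3, C3 is double-bonded to C1, and C1 bears the pyridine ring. On the right side, O4 stands between Se9 and C1, and Se9 still carries its methyl group. C1 carries O4, a hydrogen, C3 and the pyridine ring. The carbon chain has moved its double bond as well: C3-C6 rises to a double bond and C1-C3 drops to a single bond. Se9-O4 also drops to a single bond, and C6 is a methylene end on the right side. The pyridine ring and the methyl group appear unchanged on both sides, and the two structures are isomers.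

The step drawn here, read from left to right, is a [2,3]-sigmatropic rearrangement of an allylic sulfoxide or selenoxide (the Mislow-Evans type).

At the transition state, the reacting atoms O4, C1, C3, C6 and Se9 form a ring of five atoms. Going round that ring, O4 is joined to Se9, Se9 to C6, C6 to C3 and C3 to C1, and the new contact lies between C1 and O4.

We can walk along the path once two conventions are in place. Energies are given in electronic energy at B3LYP-D3(BJ)/def2-SVP in the gas phase, unless something else is named, and a barrier is counted from the minimum at the reactant end of the path. The bond orders are of Wiberg's kind, in the IAO basis. The path runs in one stage.

The two bonds to watch are C1-O4 and C6-Se9. In the calculation, 1% into the stretch of the path in which the bonds change, the electronic energy at B3LYP-D3(BJ)/def2-SVP in the gas phase stands at 2.9 kcal/mol above the minimum at the reactant end of the path; C1-O4 is 2.65 Å long (bond order 0.07), C6-Se9 is 2.11 Å long (0.72).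

Where does the transition state lie? In the calculation, the transition state comes at 52% of the stretch of the path in which the bonds change.

How far have the bonds gone at that point? The two forming and breaking bonds have made 44% of their change in bond order at the transition state, on average: by that measure (under 40% early, over 60% late) it is central; where it lies on the way, in per cent of the stretch, is another measure.

How high is that point? The calculation gives an 8.4 kcal/mol barrier in electronic energy above the minimum at the reactant end of the path at B3LYP-D3(BJ)/def2-SVP in the gas phase. Beside it stands a 16.6 kcal/mol barrier in electronic energy above the minimum at the reactant end of the path at ωB97M-V/def2-TZVP//B3LYP-D3(BJ)/def2-SVP in the gas phase.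

On the product side of the transition state, C1-O4 and C6-Se9 are again the bonds to read. On the computed path, 74% into the stretch of the path in which the bonds change, the electronic energy at B3LYP-D3(BJ)/def2-SVP in the gas phase stands at 3.5 kcal/mol above the minimum at the reactant end of the path; C1-O4 is 1.70 Å long (bond order 0.70), C6-Se9 is 2.81 Å long (0.13).

At 74% of that stretch the path is not yet at its end: the energy there lies 17.4 kcal/mol above the minimum at the product end of the path. The step as a whole has a reaction energy in electronic energy between the minima at the two ends of the path at B3LYP-D3(BJ)/def2-SVP in the gas phase that comes to -13.9 kcal/mol.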